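The forecaster thought first of a ring contraction, since the six-membered ring of `C[CH:9]1N[CH:3]=[CH:1][CH:7]=[C:5]1[NH2:6]` is redrawn as a three-membered ring in `C[CH:9]1N[CH:3]1/[CH:1]=[CH:7]\[C-:5]=[NH2+:6]`. The drawn structures show what must happen. C9 is the saturated ring carbon that carries the methyl group, and it stands between the ring nitrogen and C5, the carbon that bears the amino group N6. C3 is the other neighbour of the ring nitrogen. In the product the bond C9-C5 breaks and the bond C9-C3 forms. C9 and C3 are both joined to the same nitrogen, so a ring of three atoms closes. The chain C1, C7, C5 and N6 is left hanging on C3, drawn with a negative formal charge on C5 and a positive one on N6.

The forecaster reasoned that the electrons released at C5 would be pushed into the conjugated chain, and it reasoned, mistakenly, that the amino group would take up part of the load, when that group is in fact a π donor to C5. The product was expected to lie above the reactant, because the forecaster pictured a small ring created, a cyclic conjugation interrupted and charges separated without a surrounding medium, though it was a mistake to take the conjugation as cyclic, since in the reactant it stops at the saturated C9. From an unfavourable energy balance of this kind the forecaster inferred a transition state that would look like the product. The new bond should then already be fairly short there, and the old bond should be considerably stretched. The forecaster thought that the amino group on C5 and the methyl group on C9 would help somewhat, but it judged that neither could offset the cost built into the product. The barrier was expected to be that of a thermal ring contraction that gives up conjugation.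

The geometry of the saddle point comes next. The reacting atoms form a ring of five atoms there, and the path has a single stage. The migrating carbon starts with C9-C5 at 1.52 Å at the reactant end of the path and ends with C9-C3 at 1.49 Å at the product end of the path. Between these ends the calculation gives C9-C3 at 1.88 Å and C9-C5 at 2.47 Å at the transition state. The stationary point has a single imaginary frequency of 699i cm-1, and of the stretching of the two forming and breaking bonds in the imaginary mode, C9-C3 makes up 86%.

How far have the bonds changed at this point? Here bond orders are Wiberg bond orders in the IAO basis and charges are IAO charges. The calculation gives a bond order of 0.55 for C9-C3 at the transition state and a bond order of 0.25 for C9-C5. Counted as progress, C9-C3 has made 58% of its change in bond order, and C9-C5 has made 75% of its change in bond order. For the pair as a whole, the two forming and breaking bonds have made 67% of their change in bond order on average. The chain responds as well: the calculation gives a bond order of 1.49 for C5-N6 and a bond order of 1.38 for C5-C7. Along the rest of the chain it gives a bond order of 1.31 for C3-C1 and a bond order of 1.50 for C7-C1. The whole set of six bonds has a synchronicity of 0.87 at the transition state. For the charges the calculation gives 0.10 e on C5 at the reactant end of the path and -0.08 e on C5 at the transition state.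

What does this rearrangement cost? A convention is needed for the energies: unless something else is named, an energy here is an electronic energy at B3LYP-D3(BJ)/def2-SVP in the gas phase, and a barrier is counted from the minimum at the reactant end of the path. The calculation gives a reaction energy of 65.8 kcal/mol in electronic energy between the minima at the two ends of the path at B3LYP-D3(BJ)/def2-SVP in the gas phase. For the climb to the saddle point it gives a 102.2 kcal/mol barrier in electronic energy above the minimum at the reactant end of the path at B3LYP-D3(BJ)/def2-SVP in the gas phase.

The items of the forecast can now be taken one by one. On the position of the saddle point along the path: the blind forecast that the transition state would be late holds: the transition state is late. On the bond that closes the three-membered ring: the blind forecast of 1.95 Å for C9-C3 at the transition state came out 0.07 Å too long, which counts as a hit. On the bond that opens the six-membered ring: the forecast of 2.15 Å for C9-C5 came out 0.32 Å too short. On the height of the climb: the blind forecast of 48.0 kcal/mol for the barrier in electronic energy above the minimum at the reactant end of the path at B3LYP-D3(BJ)/def2-SVP in the gas phase came out 54.2 kcal/mol too low.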